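Bonds to account for in `COC(=O)C[C:1]1([N+:4](=[O:2])[O-:8])CC[CH2:7]1>>COC(=O)C[C:1]1=[CH:7]CC1.[N:4](=[O:2])[OH:8]`: H7-O8 forms, H7-C7 breaks, C1-N4 breaks, and C7-C1 rises to a double bond. The step drawn here, read from left to right, is a five-centre loss of nitrous acid from a nitroalkane.

Reading the reactant for myself: the ring has four carbons. C1 carries the nitro group and a side chain ending in the ester group. C7 is the ring neighbour of C1 and holds H7. O8 is one of the two nitro oxygens, so the group that parts from C1 is also the group that takes H7.

Open points for later me: is there an intermediate on the way, or do the bonds change in one go? How long are the three bonds at the saddle point, and how far has each come? What happens to the charges on H7 and N4? How high is the climb, and where does the step end?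

As for intermediates, along the path the bonds change in one stage. Bond lengths at the start: H7-C7 measuring 1.10 Å at the reactant end of the path and C1-N4 measuring 1.52 Å. The saddle point, a structure with a single imaginary frequency of 1313i cm-1, has 1.28 Å for H7-O8 and 1.35 Å for H7-C7 and 2.28 Å for C1-N4 at the transition state. For the new bond, the end value is H7-O8 measuring 0.99 Å at the product end of the path.

Before reading bond orders, a note to self: charges are IAO charges and bond orders are Wiberg bond orders in the IAO basis, at B3LYP-D3(BJ)/def2-SVP. At the saddle point the calculation has a bond order of 0.41 for H7-O8 at the transition state, a bond order of 0.42 for H7-C7 and a bond order of 0.20 for C1-N4. Setting the breaking bonds side by side, at the transition state, C1-N4 is further along than H7-C7. Where does that put the saddle point on the path? The three forming and breaking bonds have made 63% of their change in bond order on average at the transition state, and the saddle point is late.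

Which bonds carry the imaginary mode itself? H7-O8 makes up 50% of the stretching of the three forming and breaking bonds in the imaginary mode, H7-C7 makes up 50% of the stretching of the three forming and breaking bonds in the imaginary mode, and C1-N4 makes up 0% of the stretching of the three forming and breaking bonds in the imaginary mode.

Now the charges. H7 holds a charge of 0.15 e on H7 at the reactant end of the path beside a charge of 0.28 e on H7 at the transition state. N4 holds a charge of 0.55 e on N4 at the reactant end of the path beside a charge of 0.27 e on N4 at the transition state.

Now the height. Unless the sentence names something else, read every energy as electronic energy at ωB97M-V/def2-TZVP on geometries from B3LYP-D3(BJ)/def2-SVP in the gas phase and every barrier as measured from the minimum at the reactant end of the path. The climb comes out as a 50.1 kcal/mol barrier at ωB97M-V/def2-TZVP//B3LYP-D3(BJ)/def2-SVP in the gas phase, in electronic energy, above the minimum at the reactant end of the path. What does a continuum medium do to the barrier? The barrier, counted from the reactant at its lowest located minimum, moves by 0.3 kcal/mol on the way from the gas phase into the SMD (solvation model based on density) continuum model of acetonitrile, at B3LYP-D3(BJ)/def2-SVP, in electronic energy: the two values count as about the same. Where the step ends: the calculation gives a reaction energy of 15.7 kcal/mol at ωB97M-V/def2-TZVP//B3LYP-D3(BJ)/def2-SVP in the gas phase, in electronic energy, between the minima at the two ends of the path.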